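Question: for the fragmentation `CN(O)[C:6](N)([OH:1])[CH2:2]O>>O[CH3:2].CN(O)[C:6](N)=[O:1]`, how high is the barrier, and what does the transition state look like?

The forecaster could see the drawn structures, the list of bonds that change, and the level and medium of the calculation; it could see no energy, no length and no bond order. The structures say this much. In the reactant `CN(O)[C:6](N)([OH:1])[CH2:2]O`, the carbon C6 carries four groups: an amino group, the hydroxyl group made of O1 and H1, the hydroxymethyl group whose carbon is C2, and a nitrogen that bears a methyl and a hydroxyl group. C6-C2 breaks and O1-H1 breaks, while C2-H1 forms. C6-O1 rises to a double bond. The products are `[CH3:2]O` and `CN(O)[C:6](N)=[O:1]`. The reacting atoms C6, O1, H1 and C2 form a ring of four atoms at the transition state.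

The forecaster reasoned that a hydrogen bridging oxygen and carbon at an acute angle would be poorly aligned with its orbitals, so that the barrier should be large. It expected two features to bring the barrier down again. The forecaster thought that the two nitrogen lone pairs next to C6 would stabilise the developing carbonyl group. It also reasoned that the hydroxyl group on C2 could support some carbanion-like or radical-like character on the departing carbon. The forecaster judged that the hydroxyl group on the neighbouring nitrogen would change nothing essential. On the energy balance the forecaster argued that the bonds given up and the bonds won should roughly cancel, so that the transition state would be central. The hydrogen was expected to be clearly detached from O1 there but not yet attached to C2.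

Now the calculation, beginning with geometry. The hydroxyl bond starts with O1-H1 measuring 0.97 Å at the reactant end of the path, and the optimised saddle point has O1-H1 measuring 1.13 Å at the transition state. For this bond, the forecast of 1.22 Å for O1-H1 was 0.09 Å too long, which counts as a hit. The new bond to carbon ends as C2-H1 measuring 1.11 Å at the product end of the path; the saddle point shows C2-H1 measuring 1.62 Å at the transition state. The forecast of 1.45 Å for C2-H1 was 0.17 Å too short. The carbon-carbon bond goes from C6-C2 measuring 1.54 Å at the reactant end of the path to C6-C2 measuring 2.29 Å at the transition state. The structure has a single imaginary frequency of 1800i cm-1, and of the stretching of the three forming and breaking bonds in the imaginary mode, C2-H1 makes up 61%.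

How far has each bond come? A word on definitions: the charges are IAO charges and the bond orders are of Wiberg's kind, in the IAO basis, at B3LYP-D3(BJ)/def2-SVP. By this count C6-C2 has covered 72% of the way to its product bond order at the transition state, whereas O1-H1 has covered 41% of the way to its product bond order and C2-H1 has covered 29% of the way to its product bond order. The hydrogen is thus less detached from O1 than the forecaster expected. The computed charge on the departing carbon is -0.06 e on C2 at the reactant end of the path and -0.38 e on C2 at the transition state. Over all of them, the three forming and breaking bonds have made 47% of their change in bond order on average. As to the position of the saddle point along the path, the blind forecast that the transition state would be central holds: the transition state is central.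

What remains is the height. The convention is this: barriers are counted from the minimum at the reactant end of the path; unless something else is named they are given in electronic energy, in the gas phase, at ωB97M-V/def2-TZVP//B3LYP-D3(BJ)/def2-SVP. Across the step the calculation finds a reaction energy in electronic energy between the minima at the two ends of the path at ωB97M-V/def2-TZVP//B3LYP-D3(BJ)/def2-SVP in the gas phase that comes to -6.1 kcal/mol. The climb to the four-membered saddle point comes out as a barrier of 76.9 kcal/mol in electronic energy above the minimum at the reactant end of the path at ωB97M-V/def2-TZVP//B3LYP-D3(BJ)/def2-SVP in the gas phase. Set against that number, the blind forecast of 63.0 kcal/mol for the barrier in electronic energy above the minimum at the reactant end of the path at ωB97M-V/def2-TZVP//B3LYP-D3(BJ)/def2-SVP in the gas phase was 13.9 kcal/mol too low.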